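In `CO[c:4]1o[cH:2][cH:3][cH:7]1.CCC/[CH:9]=[N:6]/C>>CCC[C@H:9]1[C@@:4]2(OC)O[C@H:2]([CH:3]=[CH:7]2)[N:6]1C` the bonds to be made are C4-C9 and C2-N6. C9-N6 drops to a single bond. C4-C7 drops to a single bond, C3-C2 drops to a single bond, and C7-C3 rises to a double bond.

As drawn, from left to right, this step is a hetero-Diels-Alder reaction of a diene with a heterodienophile.

Which groups stand on the reacting atoms? In `CO[c:4]1[cH:7][cH:3][cH:2]o1` the methoxy group stands on C4, and the ring oxygen joins C4 to C2. In `CCC/[CH:9]=[N:6]/C` the propyl group stands on C9 and the methyl group on N6. In `CCC[C@@H:9]1[N:6](C)[C@H:2]2[CH:3]=[CH:7][C@:4]1(OC)O2` the ring oxygen still joins C4 to C2.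

What structures do the energies rest on? The saddle point and the minima on both sides were optimised at B3LYP-D3(BJ)/def2-SVP. At that saddle point the reacting atoms form a ring of six atoms, and the shape is exo, with the propyl group as the reference group. Every other level named below is a single point on those geometries.

How high is the barrier of this step? How far does that number differ from level to level, with the structures left as they are? And what becomes of the reaction energy? For what comes next, here the level is B3LYP-D3(BJ)/def2-SVP in the gas phase, energies are told in electronic energy and a barrier is measured from the separated molecules, save where something else is named.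

Each shift starts from the level of the optimisation. Begin with one functional under two basis sets, B3LYP/6-31G(d) and B3LYP/def2-SVP. In electronic energy in the gas phase, the change from B3LYP-D3(BJ)/def2-SVP to B3LYP/6-31G(d)//B3LYP-D3(BJ)/def2-SVP raises the barrier, counted from the separated molecules, by 8.4 kcal/mol (this shift includes the effect of dropping the dispersion correction). For the second of these, in electronic energy in the gas phase, the change from B3LYP-D3(BJ)/def2-SVP to B3LYP/def2-SVP//B3LYP-D3(BJ)/def2-SVP raises the barrier, counted from the separated molecules, by 9.2 kcal/mol.

The basis set of the optimisation stays in place for the next change, to ωB97X-D/def2-SVP. Here, in electronic energy in the gas phase, the change from B3LYP-D3(BJ)/def2-SVP to ωB97X-D/def2-SVP//B3LYP-D3(BJ)/def2-SVP raises the barrier, counted from the separated molecules, by 1.8 kcal/mol.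

The remaining level is PBE0-D3(BJ)/def2-TZVP, with another functional and another basis set. For this change, in electronic energy in the gas phase, the change from B3LYP-D3(BJ)/def2-SVP to PBE0-D3(BJ)/def2-TZVP//B3LYP-D3(BJ)/def2-SVP moves the barrier, counted from the separated molecules, by 0.1 kcal/mol: the two values count as about the same.

Now the barriers themselves, in the same order. The calculation opens with a barrier that comes to 27.1 kcal/mol in electronic energy above the separated molecules at B3LYP-D3(BJ)/def2-SVP in the gas phase. Next stands a barrier that comes to 35.5 kcal/mol in electronic energy above the separated molecules at B3LYP/6-31G(d)//B3LYP-D3(BJ)/def2-SVP in the gas phase. Then comes a barrier that comes to 36.3 kcal/mol in electronic energy above the separated molecules at B3LYP/def2-SVP//B3LYP-D3(BJ)/def2-SVP in the gas phase. The fourth entry is a barrier that comes to 28.9 kcal/mol in electronic energy above the separated molecules at ωB97X-D/def2-SVP//B3LYP-D3(BJ)/def2-SVP in the gas phase. The series closes with a barrier that comes to 27.0 kcal/mol in electronic energy above the separated molecules at PBE0-D3(BJ)/def2-TZVP//B3LYP-D3(BJ)/def2-SVP in the gas phase.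

That leaves the two ends of the step, `COc1ccco1` and `CCC/C=N/C` on one side and `CCC[C@@H]1N(C)[C@H]2C=C[C@]1(OC)O2` on the other. The computed balance starts from a -2.1 kcal/mol reaction energy in electronic energy between the separate, relaxed molecules of the two sides at B3LYP-D3(BJ)/def2-SVP in the gas phase. Next stands a 7.2 kcal/mol reaction energy in electronic energy between the separate, relaxed molecules of the two sides at B3LYP/6-31G(d)//B3LYP-D3(BJ)/def2-SVP in the gas phase. Then comes an 8.0 kcal/mol reaction energy in electronic energy between the separate, relaxed molecules of the two sides at B3LYP/def2-SVP//B3LYP-D3(BJ)/def2-SVP in the gas phase. The fourth entry is a -7.9 kcal/mol reaction energy in electronic energy between the separate, relaxed molecules of the two sides at ωB97X-D/def2-SVP//B3LYP-D3(BJ)/def2-SVP in the gas phase. The series closes with a -5.7 kcal/mol reaction energy in electronic energy between the separate, relaxed molecules of the two sides at PBE0-D3(BJ)/def2-TZVP//B3LYP-D3(BJ)/def2-SVP in the gas phase.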